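We begin with what the forecaster could see: two structures, the bonds marked as changing, the level of theory, the medium and the questions asked. It could see no number of the calculation, neither an energy nor a distance nor a bond order.

We write the step on the board: `CO[C:7](=O)[C@@:5]1(C)[CH:2]=[CH:8][CH:3]=[C:4]1C1CC1>>CO[C:7](=O)[C@@H:2]1[C:5](C)=[C:4](C2CC2)[CH:3]=[CH:8]1`

As drawn, from left to right, this step is a [1,5]-sigmatropic shift of an acyl group around a cyclopentadiene ring.

Let us walk slowly round the left-hand structure. The ring has five carbons: C5, C2, C8, C3 and C4. C5 is the quaternary carbon. It carries the methyl group and, through the carbonyl carbon C7, the ester group, and its two ring neighbours are C2 and C4. The ring holds two double bonds, one between C2 and C8 and the other between C3 and C4. C4 also carries the cyclopropyl ring.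

Now the right-hand structure. The same five ring atoms are there, the methyl group stays on C5 and the cyclopropyl ring stays on C4. C7 now sits on C2, which also carries a hydrogen atom. The double bonds now lie between C5 and C4 and between C3 and C8. So one bond forms, C7-C2, and one breaks, C7-C5. C2 and C5 are neighbours in the ring, so the ester group moves by one ring position. As drawn, C5-C4 rises to a double bond and C8-C3 rises to a double bond, while C2-C8 drops to a single bond and C3-C4 drops to a single bond.

What would somebody holding only these drawings say about the height of the climb? The forecaster reasoned that a carbonyl-type group should migrate well. It reasoned that the pi system of the group could interact with the allylic fragment of the ring. The forecaster argued that an electron-poor migrating carbon would stabilise the bridging transition state relative to that of a plain alkyl group. From this it expected a barrier well below what a methyl shift would need. The forecaster assumed that the geometry of the sigmatropic bridge would stay close to symmetric. It expected the two partial bonds to differ only slightly, with the forming bond a little longer than the breaking one. Both should have the length of partly made carbon-carbon bonds in pericyclic bridges. The forecaster concluded that the transition state should be central.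

Now we take the calculation one question at a time, beginning with the height of the climb. Unless something else is named, an energy here is an electronic energy at B3LYP-D3(BJ)/def2-SVP in the gas phase and a barrier is counted from the minimum at the reactant end of the path. For this shift the calculation gives a 28.3 kcal/mol barrier at B3LYP-D3(BJ)/def2-SVP in the gas phase, in electronic energy, above the minimum at the reactant end of the path. The blind forecast of 26.0 kcal/mol for the barrier in electronic energy above the minimum at the reactant end of the path at B3LYP-D3(BJ)/def2-SVP in the gas phase came out 2.3 kcal/mol too low. Next comes a reaction energy of -2.3 kcal/mol at B3LYP-D3(BJ)/def2-SVP in the gas phase, in electronic energy, between the minima at the two ends of the path.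

We turn to the geometry of the saddle point, and we take the breaking bond to begin with. For this bond we read C7-C5 at 1.53 Å at the reactant end of the path and C7-C5 at 1.85 Å at the transition state. The forecast of 2.12 Å for C7-C5 came out 0.27 Å too long. On the side of the new bond the two values are C7-C2 at 1.52 Å at the product end of the path and C7-C2 at 1.83 Å at the transition state. The forecast of 2.20 Å for C7-C2 came out 0.37 Å too long. C7-C2 at the transition state, 1.83 Å, and C7-C5, 1.85 Å, are about the same.

What remains is the look of the transition state. The charges are IAO charges and the bond orders are of Wiberg's kind, in the IAO basis. The path has a single stage, and along the path C7-C5 and C7-C2 change together. Around the ring we read C5-C4 with a bond order of 1.27 at the transition state and C8-C3 with a bond order of 1.44. The remaining pair is C2-C8 with a bond order of 1.33 and C3-C4 with a bond order of 1.41. At the migrating carbon we read C7-C2 with a bond order of 0.47 and C7-C5 with a bond order of 0.45. C7-C2 has made 49% of its change in bond order, and C7-C5 has made 52% of its change in bond order. The two forming and breaking bonds have made 50% of their change in bond order on average. The blind forecast that the transition state would be central holds: the transition state is central.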